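Take `Fc1cc(F)cc([C:5]#[CH:1])c1.C[S:9][OH:6]>>C[S@:9]([C:5](c1cc(F)cc(F)c1)=[CH2:1])=[O:6]`: which bonds change in this step, and what barrier does it have?

The bonds to be made are C1-H6 and C5-S9, and the bond to be broken is O6-H6. The step drawn here, read from left to right, is a syn addition of a sulfenic acid to an alkyne over five centres, giving the vinyl sulfoxide. The alkyne, `[CH:1]#[C:5]c1cc(F)cc(F)c1`, is a terminal one on a benzene ring: C1 is the end carbon and bears one hydrogen, while C5 is the inner carbon and bears the ring, which carries two fluorine atoms, each meta to C5. The sulfenic acid, `C[S:9][OH:6]`, is the small partner: S9 bears a methyl group and O6, and O6 bears H6. The new things in the product, `[CH2:1]=[C:5](c1cc(F)cc(F)c1)[S@@:9](C)=[O:6]`, sit at the reacting atoms. C1 is now a methylene end with two hydrogens, the former H6 among them. C5 now bears S9, and the triple bond C1-C5 of the alkyne is drawn as a double bond. S9 bears the methyl group, C5 and O6, which is now the sulfoxide oxygen with no hydrogen; the single bond S9-O6 is now drawn as a double bond, and S9 is drawn as a stereocentre.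

In this class two molecules meet at the saddle point; level, geometries and harmonic frequencies: B3LYP-D3(BJ)/def2-SVP, gas phase; both barriers count from the separated molecules. Vibrations keep half a quantum each even at absolute zero: the zero-point energy; its change on the way to the saddle point goes into the barrier. This step has an electronic barrier of 6.2 kcal/mol; with zero-point energy it stands at 4.5 kcal/mol: a correction of -1.7 kcal/mol. 338 steps of the class are counted: their median correction is -1.3 kcal/mol, and four of five run from -1.6 kcal/mol to -0.7 kcal/mol; this step's correction lies under that range. Taking 1.3 kcal/mol off the electronic barrier of each of these steps gave the one with zero-point energy to within 0.6 kcal/mol in at least four cases in five: the margin to keep. Tried on this step: 6.2 kcal/mol with 1.3 kcal/mol taken off comes to 4.9 kcal/mol; the calculation gives 4.5 kcal/mol: 0.4 kcal/mol off, inside the margin; the margin is the greater distance from the median to an end of the range, so a step past the end nearer the median may still fall inside it.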